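`C[C:6](=[CH2:5])[C:2](F)=[CH2:8].FC(F)(F)[CH:4]=[O:1]`

As drawn, the two reactions share one diene, `[CH2:5]=[C:6](C)[C:2](=[CH2:8])F`, whose ends are the methylene carbons C5 and C8; C6 bears a methyl group and C2 a fluorine. The other partner is an aldehyde, and its carbonyl atoms C4 and O1 are the ones that react. C5-C4 forms and C8-O1 forms, and the product, `C[C:6]1=[C:2](F)[CH2:8][O:1][C@H:4](C(F)(F)F)[CH2:5]1` in one case and `C[C:6]1=[C:2](F)[CH2:8][O:1][C@H:4](C)[CH2:5]1` in the other, holds a ring of six atoms. The single change lies on C4, an atom that gains a bond: it carries a trifluoromethyl group in `O=CC(F)(F)F` and a methyl group in `CC=O`.

The forecaster reasoned that the diene would be the partner that gives electron density and the carbonyl group the one that takes it up. It reasoned that a methyl group on C4 would act as a mild donor and leave the aldehyde sluggish. The trifluoromethyl group was expected to pull density away from the carbonyl group, which should leave C4 readier to bond to C5. The forecaster therefore expected the trifluoromethyl member to have the lower barrier, by a gap of several units.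

On conventions, what follows is electronic energy at ωB97M-V/def2-TZVP on geometries from B3LYP-D3(BJ)/def2-SVP in the gas phase wherever nothing else is named, with each barrier counted from the separated molecules. As to which member comes first, the blind forecast that the trifluoromethyl member would have the lower barrier holds: the barrier in electronic energy above the separated molecules at ωB97M-V/def2-TZVP//B3LYP-D3(BJ)/def2-SVP in the gas phase for the trifluoromethyl member, 19.5 kcal/mol, is lower than that for the methyl member, 29.9 kcal/mol. In the direct comparison, the barrier in electronic energy above the separated molecules at ωB97M-V/def2-TZVP//B3LYP-D3(BJ)/def2-SVP in the gas phase of the trifluoromethyl member lies 10.4 kcal/mol below that of the methyl member. Concerning the size of that difference, the blind forecast of 5.0 kcal/mol for the gap by which the trifluoromethyl member would lie below the other, both barriers taken in electronic energy above the separated molecules at ωB97M-V/def2-TZVP//B3LYP-D3(BJ)/def2-SVP in the gas phase, came out 5.4 kcal/mol too small.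

The end points of the step come next: the reaction energy in electronic energy between the separate, relaxed molecules of the two sides at ωB97M-V/def2-TZVP//B3LYP-D3(BJ)/def2-SVP in the gas phase for the trifluoromethyl member, -34.9 kcal/mol, is lower than that for the methyl member, -26.3 kcal/mol.

The transition states, both exo and both with the reacting atoms in a ring of six, can then be inspected bond by bond; bond orders are Wiberg bond orders in the IAO basis, at B3LYP-D3(BJ)/def2-SVP. The substituent stands on C4. The bond to ask about at the outset is C5-C4, and here the two members are about the same in the C5-C4 distance, the share of its change in bond order that C5-C4 has made and the share of its change in bond order that C8-O1 has made, all at the transition state. In location along the path, the transition state is central in both members. Within one of the two structures, at the transition state of the trifluoromethyl member, C8-O1 is less advanced than C5-C4. The other new bond starts at the neighbouring oxygen, and the optimised structures show that C8-O1 at the transition state of the methyl member, 2.04 Å, is shorter than that bond at the transition state of the trifluoromethyl member, 2.11 Å.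

Which C8-O1 distance goes with the lower barrier here?

In this pair the lower barrier in electronic energy above the separated molecules at ωB97M-V/def2-TZVP//B3LYP-D3(BJ)/def2-SVP in the gas phase goes with the longer C8-O1 distance at the transition state.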